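Student: How would somebody who sees only the drawn structures size up this fragmentation, and what does the calculation give against each guess?

Tutor: The forecaster thought at once of a ring. It pictured a cyclic transition state through which the hydroxyl hydrogen would travel to the cyano nitrogen. Let me set the structures down, so that you can trace that ring yourself. The reactant is `N[C@H:5]([C:9]#[N:8])[CH2:2][OH:3]`, and the whole step is `N[C@H:5]([C:9]#[N:8])[CH2:2][OH:3]>>[O:3]=[CH2:2].N[CH:5]=[C:9]=[NH:8]`. Go round the reacting atoms: H3, O3, C2, C5, C9, N8, and back to H3. That makes six atoms. In the drawn structures N8-H3 forms, O3-H3 breaks and C5-C2 breaks. C2-O3 rises to a double bond, and that fragment leaves as `C=O`. C5-C9 rises to a double bond as well, C9-N8 drops from a triple to a double bond, and the remainder, which still carries the amino group on C5, is `N=C=CN`.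

Now the reasoning toward the guesses. The forecaster reasoned that the cyano nitrogen would be a poor place for the hydrogen to land. It thought the lone pair there would point away from the ring, so the cyano group would have to bend during the transfer. The forecaster argued next that the reaction should cost energy overall, since a carbon-carbon bond and a nitrile would be traded for a cumulated system that it judged the less stable arrangement. The new carbonyl group was expected to repay only a part of that price. The amino group on C5 might help by donating into the new double bond, but the forecaster held that this could not change the balance. From such a balance it inferred that the transition state should look like the products. The carbon-carbon bond should then be stretched a long way by that point. The hydrogen should sit closer to the nitrogen than to the oxygen, and the forecaster expected the new bond to nitrogen to be somewhat longer than its final length. Both costs led it to expect a high barrier.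

Then the calculation, geometry to begin with. At the start it gives C5-C2 at 1.54 Å at the reactant end of the path and O3-H3 at 0.97 Å. The saddle point shows lengths of 1.19 Å for N8-H3 and 1.32 Å for O3-H3 and 2.22 Å for C5-C2 at the transition state. For the hydrogen's destination the calculation gives N8-H3 at 1.04 Å at the product end of the path.

How far has each bond changed at the saddle point? A word on the measures: the charges are IAO charges and the bond orders are of Wiberg's kind, in the IAO basis, at B3LYP-D3(BJ)/def2-SVP. By these measures N8-H3 has covered 63% of the way to its product bond order at the transition state, and O3-H3 has covered 64% of the way to its product bond order. For the carbon-carbon bond, C5-C2 has covered 67% of the way to its product bond order. The calculation also finds a synchronicity of 0.98 at the transition state, and the path runs in one stage.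

Now we need the energies, and a convention for them: what follows is electronic energy at ωB97M-V/def2-TZVP on geometries from B3LYP-D3(BJ)/def2-SVP in the gas phase wherever nothing else is named, with each barrier counted from the minimum at the reactant end of the path. The calculation gives a 53.5 kcal/mol barrier in electronic energy above the minimum at the reactant end of the path at ωB97M-V/def2-TZVP//B3LYP-D3(BJ)/def2-SVP in the gas phase. Across the whole step it gives a reaction energy of 42.5 kcal/mol in electronic energy between the minima at the two ends of the path at ωB97M-V/def2-TZVP//B3LYP-D3(BJ)/def2-SVP in the gas phase.

That leaves the guesses, one at a time. On the height of the climb: the blind forecast of 52.0 kcal/mol for the barrier in electronic energy above the minimum at the reactant end of the path at ωB97M-V/def2-TZVP//B3LYP-D3(BJ)/def2-SVP in the gas phase came out 1.5 kcal/mol too low, which counts as a hit. On the bond to nitrogen: the blind forecast of 1.22 Å for N8-H3 at the transition state came out 0.03 Å too long, which counts as a hit. On the carbon-carbon bond: the forecast of 2.15 Å for C5-C2 came out 0.07 Å too short, which counts as a hit. On the place of the saddle point along the path: the blind forecast that the transition state would be late holds: the transition state is late.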